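Which bonds have to be made and broken, named by their atom labels, in `CO[C:4]1=[C:3]([Si](C)(C)C)[CH2:6][N:5]=[N:1][CH2:2]1>>CO[C:4]([C:3]([Si](C)(C)C)=[CH2:6])=[CH2:2].[N:5]#[N:1]`, and what stands at the reacting atoms?

The step drawn here, read from left to right, is a retro-Diels-Alder loss of dinitrogen from a 3,6-dihydropyridazine to a diene.

C6-N5 and C2-N1 are the two bonds that break. No bond joins two atoms that were unbonded in the reactant. The other four changes are changes of order between atoms already joined: C6-C3, C4-C2, N1-N5 and C3-C4.

The reactant `CO[C:4]1=[C:3]([Si](C)(C)C)[CH2:6][N:5]=[N:1][CH2:2]1` is a single ring of six atoms, running C4, C3, C6, N5, N1, C2 and back to C4. It has two double bonds, C3-C4 and N1-N5, and its other four ring bonds are single. C6 and C2 are methylene carbons with two hydrogens each: C6 stands between C3 and N5, and C2 stands between C4 and N1. N1 and N5 bear neither a hydrogen nor a substituent. C4 bears a methoxy group through its oxygen, and C3 bears a trimethylsilyl group through silicon. The carbon-oxygen bond at C4 and the carbon-silicon bond at C3 stay as drawn, and no atom carries a formal charge.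

Once C6 is free of N5, it is a methylene end on C3, and C6-C3 rises to a double bond. Once C2 is free of N1, it is a methylene end on C4, and C4-C2 rises to a double bond. C3-C4 drops to a single bond, and this bond links the two new double bonds in the diene `C=C(OC)C(=C)[Si](C)(C)C`, an open chain of four carbons. N1-N5 rises to a triple bond, and the two nitrogens leave as `N#N`.

Counted from the reactant at its lowest located minimum; in this class one molecule passes through the saddle point; all at B3LYP-D3(BJ)/def2-SVP in the gas phase, the geometries and harmonic frequencies too.

The energy that vibrations keep at absolute zero, the zero-point energy, differs between starting point and saddle point: that difference is added.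

A correction of -1.5 kcal/mol leads from 9.2 kcal/mol in electronic energy to 7.7 kcal/mol with zero-point energy.

Over 337 counted reactions of the class: a median of -1.8 kcal/mol, -2.0 kcal/mol to -1.6 kcal/mol for four in five.

For a further reaction of the class: its electronic barrier less 1.8 kcal/mol, margin 0.2 kcal/mol: enough in at least four of five counted reactions.

Here: 7.4 kcal/mol with the median correction, 7.7 kcal/mol by the calculation: 0.3 kcal/mol apart, outside the margin.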